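Question: how high is the barrier for the ring opening of `[H]/N=C1/[CH-:8][N:9](O)[N+:4]1=C` to `[H]/N=C(/[CH:8]=[N:9]/O)[N:4]=C`, and how does the number depend on the level at which the energy is evaluated?

Answer. One bond has to break, N9-N4, and no new bond is made. In the reactant N4, the carbon that carries the imine group, C8 and N9 make up a four-membered ring. N4 holds a formal positive charge and an exocyclic methylene group, C8 holds a formal negative charge, and N9 bears the hydroxyl group. When N9-N4 breaks, the ring is opened. C8-N9 rises to a double bond, and the formal charges on C8 and N4 are gone in the drawn product, an open chain with the oxime end at C8 and N9 and the methylene imine at N4. The whole change is `[H]/N=C1/[CH-:8][N:9](O)[N+:4]1=C>>[H]/N=C(/[CH:8]=[N:9]/O)[N:4]=C`.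

The saddle point and the minima on both sides of it were optimised at B3LYP-D3(BJ)/def2-SVP in the gas phase; any other level enters as a single point on these structures. One convention is needed here: unless something else is named, an energy here is an electronic energy at B3LYP-D3(BJ)/def2-SVP in the gas phase, and a barrier is counted from the minimum at the reactant end of the path.

What does the opening cost at the level of the geometries? The search for the saddle point ends with a 3.2 kcal/mol barrier in electronic energy above the minimum at the reactant end of the path at B3LYP-D3(BJ)/def2-SVP in the gas phase. What is set free between the two ends? The path closes with a reaction energy in electronic energy between the minima at the two ends of the path at B3LYP-D3(BJ)/def2-SVP in the gas phase that comes to -74.6 kcal/mol.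

What remains when the dispersion term is taken away? The single points yield a 3.2 kcal/mol barrier in electronic energy above the minimum at the reactant end of the path at B3LYP/def2-SVP//B3LYP-D3(BJ)/def2-SVP in the gas phase. For the term itself, at B3LYP-D3(BJ)/def2-SVP, in electronic energy, the D3(BJ) dispersion term moves the barrier, counted from the minimum at the reactant end of the path, by 0.0 kcal/mol, which counts as about the same. The two ends are then separated by a reaction energy in electronic energy between the minima at the two ends of the path at B3LYP/def2-SVP//B3LYP-D3(BJ)/def2-SVP in the gas phase that comes to -74.6 kcal/mol.

What does the third level say of the same step? Here the calculation finds a 5.6 kcal/mol barrier in electronic energy above the minimum at the reactant end of the path at ωB97M-V/def2-TZVP//B3LYP-D3(BJ)/def2-SVP in the gas phase. For the two ends it has a reaction energy in electronic energy between the minima at the two ends of the path at ωB97M-V/def2-TZVP//B3LYP-D3(BJ)/def2-SVP in the gas phase that comes to -75.4 kcal/mol. Set against the level of the geometries, in electronic energy in the gas phase, the change from B3LYP-D3(BJ)/def2-SVP to ωB97M-V/def2-TZVP//B3LYP-D3(BJ)/def2-SVP raises the barrier, counted from the minimum at the reactant end of the path, by 2.4 kcal/mol.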